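Look at `C[C:6](=[O:8])[C@@H:2](c1ccncc1)[SiH:7](C)C>>C/[C:6]([O:8][SiH:7](C)C)=[CH:2]\c1ccncc1`: which bonds have to be made, and which broken? The step drawn here, read from left to right, is a 1,3-shift of a silyl group from carbon to oxygen. You make one new bond, Si7-O8, and you lose one, Si7-C2. What is the molecule on the left? It is a ketone: C6 carries a methyl group, is double-bonded to O8, and has its third partner in C2. And C2 itself? As drawn, it is a stereocentre with four different partners: C6, Si7, a hydrogen and a pyridine ring, joined through the ring carbon opposite the ring nitrogen. Si7 carries one hydrogen and two methyl groups. What stands on the right? A silyl enol ether. Where does the silicon end up? On the oxygen: O8 is now bonded to both C6 and Si7, and C6-O8 drops to a single bond. C2-C6 rises to a double bond, and C2, with three partners, is no stereocentre any more. That double bond has a drawn geometry: you find the methyl group on C6 and the pyridine ring on C2 on the same side of it, with O8 on the opposite side from the ring.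

Electronic energies in the gas phase are used throughout; one set of geometries, optimised at B3LYP-D3(BJ)/def2-SVP, serves both levels; reaction energies are differences between the reactant and the product, each at its lowest located minimum. At M06-2X/def2-TZVP this step's reaction energy is -13.1 kcal/mol; at ωB97M-V/def2-TZVP it is -9.8 kcal/mol: a shift of +3.3 kcal/mol. For this class (203 counted steps), shifts run from +2.5 kcal/mol to +3.4 kcal/mol in eight cases of ten, with a median of +2.9 kcal/mol; among those counted, this step lies inside that span. For a further step of this class, the class's rule gives its reaction energy at ωB97M-V/def2-TZVP as the one at M06-2X/def2-TZVP plus 2.9 kcal/mol, give or take 0.5 kcal/mol, that span's farthest reach from its median; the margin is on the shift between the two levels alone, not on how accurate either level is. For this step the rule yields -13.1 kcal/mol plus 2.9 kcal/mol, that is -10.2 kcal/mol; the value computed at ωB97M-V/def2-TZVP is -9.8 kcal/mol; 0.4 kcal/mol apart, inside the margin.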